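`CC(C)(C)C1CC[C:8](=[O+:1][O-:3])CC1`

The reacting carbon, C8, sits in a cyclohexane ring, with a ring methylene on each side and a tert-butyl group on the ring carbon three bonds away in either direction: `CC(C)(C)C1CC[C:8](=[O+:1][O-:3])CC1>>CC(C)(C)C1CC[C:8]2(CC1)[O:1][O:3]2`. As drawn, from left to right, this step is a closure of a carbonyl oxide to a dioxirane. C8 carries no hydrogen: two of its bonds go to those ring methylene carbons, and its double bond goes to O1. O1 bears the formal positive charge and is bonded in turn to O3, the end oxygen, which bears the formal negative charge. The molecule as a whole is neutral, with the two opposite charges on neighbouring oxygens. The one new bond is C8-O3, which joins the end oxygen to the carbon at the far end of the three-atom chain. C8-O1 drops to a single bond. The product has a new three-membered ring of C8, O1 and O3, spiro-joined to the cyclohexane ring at C8. C8 now bears two oxygens and two ring carbons, and O1 and O3 each bear two single bonds and no formal charge. Counted from the reactant at its lowest located minimum: electronic energies, gas phase, geometries from B3LYP-D3(BJ)/def2-SVP throughout. Between B3LYP/def2-SVP and B3LYP-D3(BJ)/def2-SVP this step's barrier moves by -0.7 kcal/mol: from 22.3 kcal/mol to 21.6 kcal/mol. Over 32 steps of the class, computed alike, that change has a median of 0.0 kcal/mol; its middle eight tenths run from -0.9 kcal/mol to +0.3 kcal/mol: this step lies inside that span. The class's median move is small, 0.0 kcal/mol, so it is the allowance that counts; the B3LYP-D3(BJ)/def2-SVP barrier of a next step computed alike is estimated from its B3LYP/def2-SVP barrier by adding the class's median, and 0.9 kcal/mol is the allowance: of the steps counted, eight of ten or more bear that out. Taken as it is, this step's barrier at B3LYP/def2-SVP misses the one at B3LYP-D3(BJ)/def2-SVP by 0.7 kcal/mol; the sum with the median is 22.3 kcal/mol, 0.7 kcal/mol the distance left: within the allowance. None of the 32 steps counted is this step.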